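In `COC(=O)[C:7](C(C)=O)=[N+:6]=[N-:5]` the carbon C7 bears a methyl ester group and an acetyl group, and it is joined to the diazo unit of N6 and N5, drawn with a positive formal charge on N6 and a negative one on the terminal N5. The partner `FC(F)(F)[C:9]#[CH:4]` is an alkyne: C9 bears the trifluoromethyl group, and C4 bears a hydrogen. The product `COC(=O)[C@@:7]1(C(C)=O)[N:6]=[N:5][CH:4]=[C:9]1C(F)(F)F` is a five-membered ring made of C7, N6, N5, C4 and C9. Reading the two sides against each other, C7-C9 forms and N5-C4 forms. The triple bond of the alkyne is drawn as a double bond in the product, and the C7-N6 double bond as a single bond. C7 has four different neighbours in the product and is a stereocentre there. The alkyne carbon with the trifluoromethyl group is joined to the carbon that holds both carbonyl groups, and the alkyne carbon with the hydrogen is attached to nitrogen.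

How high does the saddle point of this ring closure lie, and what is the energy of the whole step? A convention is needed ahead of any value: unless something else is named, an energy here is an electronic energy at B3LYP-D3(BJ)/def2-SVP in the gas phase, and a barrier is counted from the separated molecules. The saddle point and the minima on both sides were optimised at B3LYP-D3(BJ)/def2-SVP, and every other level enters as a single point on those structures. At the geometry's own level the calculation finds a barrier of 15.3 kcal/mol in electronic energy above the separated molecules at B3LYP-D3(BJ)/def2-SVP in the gas phase. The whole step has a reaction energy in electronic energy between the separate, relaxed molecules of the two sides at B3LYP-D3(BJ)/def2-SVP in the gas phase that comes to -42.2 kcal/mol.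

What do the other levels give on the same structures? The same functional name with the other basis set comes next, with a barrier of 21.1 kcal/mol in electronic energy above the separated molecules at B3LYP-D3(BJ)/def2-TZVP//B3LYP-D3(BJ)/def2-SVP in the gas phase. Set against B3LYP-D3(BJ)/def2-SVP, B3LYP-D3(BJ)/def2-TZVP//B3LYP-D3(BJ)/def2-SVP raises the barrier, counted from the separated molecules, by 5.8 kcal/mol, both in electronic energy in the gas phase. Its companion value is a reaction energy in electronic energy between the separate, relaxed molecules of the two sides at B3LYP-D3(BJ)/def2-TZVP//B3LYP-D3(BJ)/def2-SVP in the gas phase that comes to -33.5 kcal/mol. The next level yields a barrier of 19.8 kcal/mol in electronic energy above the separated molecules at PBE0-D3(BJ)/def2-TZVP//B3LYP-D3(BJ)/def2-SVP in the gas phase. Set against B3LYP-D3(BJ)/def2-SVP, PBE0-D3(BJ)/def2-TZVP//B3LYP-D3(BJ)/def2-SVP raises the barrier, counted from the separated molecules, by 4.5 kcal/mol, both in electronic energy in the gas phase. For the whole step this level returns a reaction energy in electronic energy between the separate, relaxed molecules of the two sides at PBE0-D3(BJ)/def2-TZVP//B3LYP-D3(BJ)/def2-SVP in the gas phase that comes to -43.3 kcal/mol. Two levels remain. One of them has a barrier of 22.2 kcal/mol in electronic energy above the separated molecules at ωB97X-D/6-311+G(d,p)//B3LYP-D3(BJ)/def2-SVP in the gas phase, beside a reaction energy in electronic energy between the separate, relaxed molecules of the two sides at ωB97X-D/6-311+G(d,p)//B3LYP-D3(BJ)/def2-SVP in the gas phase that comes to -41.9 kcal/mol. Set against B3LYP-D3(BJ)/def2-SVP, ωB97X-D/6-311+G(d,p)//B3LYP-D3(BJ)/def2-SVP raises the barrier, counted from the separated molecules, by 6.9 kcal/mol, both in electronic energy in the gas phase. The other has a barrier of 24.8 kcal/mol in electronic energy above the separated molecules at ωB97X-D/def2-TZVP//B3LYP-D3(BJ)/def2-SVP in the gas phase, beside a reaction energy in electronic energy between the separate, relaxed molecules of the two sides at ωB97X-D/def2-TZVP//B3LYP-D3(BJ)/def2-SVP in the gas phase that comes to -39.2 kcal/mol. Set against B3LYP-D3(BJ)/def2-SVP, ωB97X-D/def2-TZVP//B3LYP-D3(BJ)/def2-SVP raises the barrier, counted from the separated molecules, by 9.5 kcal/mol, both in electronic energy in the gas phase.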